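`COC(OC)[C@H:1]1[S:9][CH:5]=[C:2]1C`

The bonds S9-C1, S9-C5, C2-C1 and C5-C2 carry the change in `COC(OC)[C@H:1]1[S:9][CH:5]=[C:2]1C>>COC(OC)/[CH:1]=[C:2](\C)[CH:5]=[S:9]`. S9-C1 breaks, and the drawing shows no new bond between atoms that start apart. S9-C5 rises to a double bond. C2-C1 rises to a double bond. C5-C2 drops to a single bond. In the reactant, C1, C2, C5 and S9 make up a four-membered ring. C1 carries the dimethoxymethyl group and one hydrogen, C2 carries the methyl group, and C5 carries one hydrogen. With S9-C1 broken, the ring is open and S9 stands at the end of a chain, while both substituents stay on their carbons. The step drawn here, read from left to right, is a four-electron ring opening of a 2H-thiete.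

The saddle point and the minima on both sides were optimised at B3LYP-D3(BJ)/def2-SVP, and every other level named here is a single point on those geometries. How high is the saddle point above the ring? How far does that number differ from one level to the next? And where does the open chain lie relative to the ring at each level? Unless something else is named, an energy here is an electronic energy at B3LYP-D3(BJ)/def2-SVP in the gas phase and a barrier is counted from the reactant at its lowest located minimum.

The shifts come first, one level at a time. In electronic energy in the gas phase, the change from B3LYP-D3(BJ)/def2-SVP to B3LYP-D3(BJ)/def2-TZVP//B3LYP-D3(BJ)/def2-SVP moves the barrier, counted from the reactant at its lowest located minimum, by 0.3 kcal/mol: the two values count as about the same. The next level brings a shift of its own: in electronic energy in the gas phase, the change from B3LYP-D3(BJ)/def2-SVP to PBE0-D3(BJ)/def2-TZVP//B3LYP-D3(BJ)/def2-SVP raises the barrier, counted from the reactant at its lowest located minimum, by 4.7 kcal/mol. One level remains, and for this one, in electronic energy in the gas phase, the change from B3LYP-D3(BJ)/def2-SVP to ωB97X-D/6-311+G(d,p)//B3LYP-D3(BJ)/def2-SVP raises the barrier, counted from the reactant at its lowest located minimum, by 4.9 kcal/mol.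

Now the barriers themselves, in the same order, beginning from the level of the geometries. The saddle point of this ring opening stands at a 23.6 kcal/mol barrier above the reactant at its lowest located minimum, in electronic energy at B3LYP-D3(BJ)/def2-SVP in the gas phase. Next comes a 23.9 kcal/mol barrier above the reactant at its lowest located minimum, in electronic energy at B3LYP-D3(BJ)/def2-TZVP//B3LYP-D3(BJ)/def2-SVP in the gas phase. The third value is a 28.3 kcal/mol barrier above the reactant at its lowest located minimum, in electronic energy at PBE0-D3(BJ)/def2-TZVP//B3LYP-D3(BJ)/def2-SVP in the gas phase. The calculation closes the series with a 28.5 kcal/mol barrier above the reactant at its lowest located minimum, in electronic energy at ωB97X-D/6-311+G(d,p)//B3LYP-D3(BJ)/def2-SVP in the gas phase.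

The two ends of the step remain, the ring and the open chain, taken through the levels in the same order. The series opens with a reaction energy of -4.1 kcal/mol between the reactant and the product, each at its lowest located minimum, in electronic energy at B3LYP-D3(BJ)/def2-SVP in the gas phase. Next comes a reaction energy of -4.0 kcal/mol between the reactant and the product, each at its lowest located minimum, in electronic energy at B3LYP-D3(BJ)/def2-TZVP//B3LYP-D3(BJ)/def2-SVP in the gas phase. The third value is a reaction energy of 1.9 kcal/mol between the reactant and the product, each at its lowest located minimum, in electronic energy at PBE0-D3(BJ)/def2-TZVP//B3LYP-D3(BJ)/def2-SVP in the gas phase. The series ends with a reaction energy of 0.0 kcal/mol between the reactant and the product, each at its lowest located minimum, in electronic energy at ωB97X-D/6-311+G(d,p)//B3LYP-D3(BJ)/def2-SVP in the gas phase.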